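What happens at the reacting atoms of the step `FC(F)(F)[N+:1]([BH3-:9])=[CH2:4]>>FC(F)(F)[N:1]([BH2:9])[CH3:4]`, and what barrier does the calculation give for it? The bond H9-C4 has to be made and the bond B9-H9 has to be broken. As drawn, from left to right, this step is a hydride shift from boron to carbon in the Lewis adduct of a borane and an imine. The step starts from the Lewis adduct of the borane and the imine, and the B-N bond stays; the saddle point and the path are computed here for that adduct alone, in the gas phase. In the reactant, B9 bears three hydrogens, H9 among them, and a formal negative charge. It is bonded to N1, which carries a formal positive charge and the trifluoromethyl group. N1 is also joined by a double bond to C4, a methylene end, and C4 is the atom that receives H9. The C4-N1 bond drops to a single bond in the same step. In the product, C4 is a methyl group that includes H9, B9 bears two hydrogens, and the formal charges on B9 and N1 are gone. On geometries from B3LYP-D3(BJ)/def2-SVP throughout: electronic energies in the gas phase, with barriers from the reactant at its lowest located minimum. Between B3LYP-D3(BJ)/def2-SVP and B3LYP-D3(BJ)/def2-TZVP this step's barrier moves by -0.4 kcal/mol: from 21.5 kcal/mol to 21.1 kcal/mol. Computed alike, 108 steps of its class show a median move of +0.3 kcal/mol; eight of ten of those steps lie between -0.4 kcal/mol and +0.7 kcal/mol: this step lies at the lower edge of that span. The class's median move is small, +0.3 kcal/mol, so it is the allowance that counts; on a next step computed alike the B3LYP-D3(BJ)/def2-SVP barrier and the class's median together estimate the barrier that B3LYP-D3(BJ)/def2-TZVP would give, allowance 0.7 kcal/mol: eight of ten or more of the steps counted came within the allowance. Before anything is added, this step's two barriers stand 0.4 kcal/mol apart; the sum with the median, 21.8 kcal/mol, is 0.7 kcal/mol off, within the allowance; for this one step adding the median widens the miss. This step belongs to the 108 steps counted.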